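How far along its path does the saddle point of this step lie, and does the step go with the others of its class?

Let us begin at the reactant end of the path, before any bond has started to change, and take the whole step as drawn: `c1ccc([C:3]2=[CH:7][C@H:9]3O[C@@H:2]2[CH:6]=[CH:1]3)nc1>>o1[cH:2][cH:6][cH:1][cH:9]1.c1ccc([C:3]#[CH:7])nc1`.

The step drawn here, read from left to right, is a retro-Diels-Alder loss of an alkyne from a 7-oxanorbornadiene to a furan.

Take the left side slowly, atom by atom. It holds one molecule, `[CH:1]1=[CH:6][C@H:2]2O[C@@H:9]1[CH:7]=[C:3]2c1ccccn1`. Its six-membered carbon ring runs through C2, C3, C7, C9, C1 and C6. One oxygen atom bridges C2 and C9, so that oxygen closes a five-membered ring with C2, C6, C1 and C9, and a second five-membered ring with C2, C3, C7 and C9. The carbon ring holds two double bonds, one between C3 and C7 and one between C6 and C1.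

Now look at what each of these atoms carries. C2 and C9 are the two bridgehead carbons: each bears one hydrogen and each is bonded to the oxygen. C7, C6 and C1 bear one hydrogen each. C3 bears the one substituent of the molecule, a pyridine ring, joined through the ring carbon next to its nitrogen. So the pyridine ring sits on one end of the C3-C7 double bond, and that same end, C3, is bonded to the bridgehead carbon C2. The other end, C7, is bonded to the bridgehead carbon C9.

Next, ask which bonds change. Two bonds break: C2-C3 and C9-C7. No new bond appears between atoms that were apart in the reactant. Breaking those two bonds cuts the molecule into two pieces, and the remaining changes are changes of bond order inside each piece.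

One product is furan, `[cH:1]1[cH:6][cH:2]o[cH:9]1`. The oxygen stays bonded to C2 and C9, and the five-membered ring of the oxygen, C2, C6, C1 and C9 stays closed. C2-C6 rises to a double bond. C1-C9 rises to a double bond. C6-C1 drops to a single bond. The furan carries no substituent, and each of its four carbons bears one hydrogen.

The other product is the alkyne `[CH:7]#[C:3]c1ccccn1`. C7-C3 rises to a triple bond. C7 keeps its hydrogen, and C3 keeps the pyridine ring.

Energies are electronic, at B3LYP-D3(BJ)/def2-SVP in the gas phase, counted from the minimum at the reactant end of the path; how far a bond has come means the share made of its change in Wiberg bond order between the path's two ends.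

35.9 kcal/mol is the barrier, +10.7 kcal/mol the reaction energy.

The saddle point has C2-C3 at 2.12 Å (bond order 0.39) and C9-C7 at 2.19 Å (bond order 0.38).

60%: so far, on the mean, the two breaking bonds have come at the saddle point; over 90 steps of the class, computed alike, the median is 60%, and the middle eight tenths run from 59% to 62%: this step lies at that median.

Up to a reaction energy of +11.2 kcal/mol, their median, these steps make up the less uphill half, with saddle points at a median of 60%; the other half at 61%: within a point of each other: in this class the two halves do not part; this step is of the less uphill half.

Beside two other classes computed alike, from the most downhill on, each with its median reaction energy and the median of how far the bonds have come at its saddle points: 166 steps of the kind an intramolecular Diels-Alder reaction: -36.3 kcal/mol, 35%; 68 steps of the kind a [2+2] cycloaddition of two ketenes to a cyclobutane-1,3-dione: -27.8 kcal/mol, 39%; this step's own class, 90 steps: +11.2 kcal/mol, 60%.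

In this step's class the bonds have come within 2 points of the class's median in eight of ten or more of the steps: so much to allow for on a next step of the class.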